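I start with what is drawn. The reactant is `CCO[C@@H:9](C)[C:6](=O)[CH:8]=[N+:1]=[N-:3]`. C8 bears one hydrogen and the diazo group, joined through N1, with N3 at the end. C6 is the carbonyl carbon and stands between C8 and C9. C9 bears an ethoxy group, a methyl group and a hydrogen. The products are `CCO[C@@H](C)C=C=O` and `N#N`.

I go through the bonds. C8-N1 breaks. C9-C6 breaks. C9-C8 forms. The oxygen stays on C6, so C9 moves from one neighbour to the other while the two nitrogen atoms leave.

How high is the climb? The forecaster reasoned that positive character would develop at the migrating carbon C9. It thought that the lone pair of the ethoxy oxygen should stabilise this, and that the methyl group would help further. It expected a barrier below that of a plain alkyl migrant. It assumed that the count starts from the lowest conformer of the reactant. For the reaction energy, the forecaster argued that a very stable triple bond in dinitrogen should make the step release energy. It thought that the cumulated product would take some of this back.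

Now I need an energy, and its convention comes with it: energies are given in electronic energy at ωB97M-V/def2-TZVP//B3LYP-D3(BJ)/def2-SVP in the gas phase, unless something else is named, and a barrier is counted from the reactant at its lowest located minimum. For this saddle point I get a barrier of 38.2 kcal/mol in electronic energy above the reactant at its lowest located minimum at ωB97M-V/def2-TZVP//B3LYP-D3(BJ)/def2-SVP in the gas phase. On the climb, the blind forecast of 26.0 kcal/mol for the barrier in electronic energy above the reactant at its lowest located minimum at ωB97M-V/def2-TZVP//B3LYP-D3(BJ)/def2-SVP in the gas phase was 12.2 kcal/mol too low. The products lie at a -33.6 kcal/mol reaction energy in electronic energy between the separate, relaxed molecules of the two sides at ωB97M-V/def2-TZVP//B3LYP-D3(BJ)/def2-SVP in the gas phase. The blind forecast of -20.0 kcal/mol for the reaction energy in electronic energy between the separate, relaxed molecules of the two sides at ωB97M-V/def2-TZVP//B3LYP-D3(BJ)/def2-SVP in the gas phase was 13.6 kcal/mol too high.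

The zero can be moved. Counting from the end of the path, I find a barrier of 36.3 kcal/mol in electronic energy above the minimum at the reactant end of the path at ωB97M-V/def2-TZVP//B3LYP-D3(BJ)/def2-SVP in the gas phase.

Next, other levels on the same geometries. Keeping the structures of the saddle point and of the minima on both sides as B3LYP-D3(BJ)/def2-SVP gave them, the barrier in electronic energy above the reactant at its lowest located minimum in the gas phase is 44.9 kcal/mol at B3LYP-D3(BJ)/def2-SVP, 43.6 kcal/mol at M06-2X/6-31G(d), 49.9 kcal/mol at PBE0-D3(BJ)/def2-SVP and 38.2 kcal/mol at ωB97M-V/def2-TZVP. Against the geometry's own level, in electronic energy in the gas phase, the change from B3LYP-D3(BJ)/def2-SVP to M06-2X/6-31G(d)//B3LYP-D3(BJ)/def2-SVP lowers the barrier, counted from the reactant at its lowest located minimum, by 1.3 kcal/mol. Likewise, in electronic energy in the gas phase, the change from B3LYP-D3(BJ)/def2-SVP to PBE0-D3(BJ)/def2-SVP//B3LYP-D3(BJ)/def2-SVP raises the barrier, counted from the reactant at its lowest located minimum, by 5.1 kcal/mol.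

The media come at the end. Going from the gas phase to the SMD (solvation model based on density) continuum model of acetonitrile at B3LYP-D3(BJ)/def2-SVP, in electronic energy, moves the barrier, counted from the reactant at its lowest located minimum, by 0.4 kcal/mol, which counts as about the same. Going from the gas phase to the SMD (solvation model based on density) continuum model of toluene at B3LYP-D3(BJ)/def2-SVP, in electronic energy, moves the barrier, counted from the reactant at its lowest located minimum, by 0.9 kcal/mol, which counts as about the same.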